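`O=[C:3]1[O:2][CH2:6][C@@H:9]1c1ncco1>>O=[C:3]=[O:2].c1coc([CH:9]=[CH2:6])n1`

`O=[C:3]1[O:2][CH2:6][C@H:9]1c1ccccn1>>O=[C:3]=[O:2].c1ccc([CH:9]=[CH2:6])nc1`

Taken from left to right as drawn, the one reaction is a loss of carbon dioxide from a beta-lactone ([2+2] cycloreversion to an alkene) and so is the other.

Same in both: the left-hand side is one molecule, a four-membered lactone ring with one substituent, and the right-hand side is two molecules, carbon dioxide and an alkene. Connectivity on the left, for each member: C3 carries the carbonyl oxygen and is bonded to O2 and C9, and the methylene carbon C6 links O2 to C9. Two ring bonds break in each reaction, C9-C3 and C6-O2. O2-C3 rises to a double bond, and C9-C6 rises to a double bond. So C3 and O2, with the carbonyl oxygen, make up the carbon dioxide, while C9 and C6 are the two alkene carbons. The one group that is changed is the substituent on C9: an oxazol-2-yl ring in the oxazol-2-yl member, a 2-pyridyl ring in the 2-pyridyl member. The oxazol-2-yl ring is attached through its carbon between nitrogen and oxygen, the 2-pyridyl ring through a carbon next to nitrogen. On both sides the group sits directly on C9, an atom whose bonds change: a ring carbon of the lactone on the left-hand side, an alkene carbon on the right-hand side.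

For both members the reaction energy is taken between the separate, relaxed molecules of the two sides, right-hand side less left-hand side; the structures of reactants and products were optimised once, at B3LYP-D3(BJ)/def2-SVP, and both levels use them; only the level changes; the reaction energies stay electronic and in the gas phase; which member has the lower, that is the more negative, reaction energy is said only for differences above 1.0 kcal/mol. At B3LYP-D3(BJ)/def2-SVP the reaction energy of the oxazol-2-yl member is -15.5 kcal/mol and that of the 2-pyridyl member -13.0 kcal/mol, so that the oxazol-2-yl member lies 2.5 kcal/mol lower. At ωB97M-V/def2-TZVP, -14.0 kcal/mol is computed as the reaction energy of the oxazol-2-yl member, -11.4 kcal/mol as that of the 2-pyridyl member: a difference of 2.6 kcal/mol, and the oxazol-2-yl member lies lower. On paper, the 2-pyridyl member's reaction forwards and the oxazol-2-yl member's backwards add up to an exchange, whose energy is the 2-pyridyl member's reaction energy less the oxazol-2-yl member's. On going from B3LYP-D3(BJ)/def2-SVP to ωB97M-V/def2-TZVP the reaction energy of the oxazol-2-yl member shifts by +1.5 kcal/mol, the one of the 2-pyridyl member by +1.6 kcal/mol; the difference between the two changes by 0.1 kcal/mol, from +2.5 kcal/mol to +2.6 kcal/mol. From 106 reactions of this class 196 pairs were formed and counted: by size, reaction energies shift by 1.2 kcal/mol in the median and differences change by 0.5 kcal/mol; eight in ten differences change by no more than 0.9 kcal/mol; 140 pairs can be ranked at B3LYP-D3(BJ)/def2-SVP, and at ωB97M-V/def2-TZVP the ranking is unchanged in 132, reversed in none and lost, as too close, in 8; this pair was itself counted. On a further pair from this class, no correction is applied: the difference at B3LYP-D3(BJ)/def2-SVP is taken over at ωB97M-V/def2-TZVP, and eight times out of ten that misses by 0.9 kcal/mol or less; the ranking is kept in 132 of 140 ranked pairs; one reaction energy alone shifts by 1.2 kcal/mol in the median, at least double the 0.5 kcal/mol of a difference; what is measured is the change of level, not the error of either level. The rule, applied to this pair, misses by 0.1 kcal/mol, within the 0.9 kcal/mol allowed; the ranking is the same both times: the oxazol-2-yl member lies lower at B3LYP-D3(BJ)/def2-SVP and at ωB97M-V/def2-TZVP.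

How often such an estimate holds was counted on some computed cases of the class; for further cases it may hold less often.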